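`CC[C@H:8]([CH2:2]C(F)(F)F)[O:1][C:5](SC)=[S:6]>>CC/[CH:8]=[CH:2]/C(F)(F)F.CS[C:5](=[O:1])[SH:6]`

`CCC(=O)[CH2:2][C@@H:8](CC)[O:1][C:5](SC)=[S:6]>>CCC(=O)/[CH:2]=[CH:8]/CC.CS[C:5](=[O:1])[SH:6]`

Each of the two reactions drawn here, read from left to right, is a Chugaev elimination.

One change separates the two structures: the group on C2 is a trifluoromethyl group in the trifluoromethyl member and a propanoyl group in the propanoyl member. That group sits directly on a reacting atom: C2 is the carbon that gives up H2. Each reactant has C8 carrying an ethyl group, a hydrogen and O1, with C8 joined to C2, a methylene carbon that holds the changed group. O1 links C8 to C5, and C5 carries a methylthio group and a double bond to S6. In both members, H2-S6 forms, H2-C2 breaks and C8-O1 breaks. O1-C5 rises to a double bond, C5-S6 drops to a single bond and C2-C8 rises to a double bond. The reacting atoms form a ring of six atoms at the transition state. Two products leave each reaction. One is an alkene with a trans double bond between C2 and C8, carrying the ethyl group on C8 and the changed group on C2. The other is identical for both members: a small molecule with C5 double-bonded to O1, S6 now bearing the former H2, and the methylthio group still on C5.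

At 1.0 kcal/mol or less a gap counts as too close to call; for either member a barrier is the height above the reactant at its lowest located minimum; the geometries come from the gas phase for both media; all barriers here are electronic energies from one level, B3LYP-D3(BJ)/def2-SVP.

The trifluoromethyl member comes to a barrier of 37.4 kcal/mol in the gas phase, the propanoyl member to one of 32.7 kcal/mol; between the two lies a gap of 4.7 kcal/mol, the propanoyl member being the lower.

In a conductor-like polarizable continuum model of toluene the calculation gives 36.8 kcal/mol for the trifluoromethyl member and 31.9 kcal/mol for the propanoyl member: the two lie 4.9 kcal/mol apart, and the propanoyl member has the lower barrier.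

With the change of medium the trifluoromethyl member's barrier moves by -0.6 kcal/mol and the propanoyl member's by -0.8 kcal/mol; taken as the propanoyl member's barrier less the trifluoromethyl member's, the gap is -4.7 kcal/mol in the gas phase and -4.9 kcal/mol in the conductor-like model of toluene, a move of 0.2 kcal/mol.

Taking the counted pairs of the class together, 119 pairs of 134 reactions, the median size of a barrier's move is 0.8 kcal/mol, that of a gap's move 0.3 kcal/mol; 0.6 kcal/mol or less is the move of eight gaps in ten; of the 86 pairs with a called gap in the gas phase the order is the same in the conductor-like model of toluene for 80, the other way round for none and too close to call for 6; the class's count takes in this pair too.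

When a further pair of the class is taken up, carry the gap over from the gas phase to the conductor-like model of toluene unchanged and allow 0.6 kcal/mol, which covers eight cases of ten; the barriers themselves move at least twice as far: 0.8 kcal/mol in the median against 0.3 kcal/mol; what is counted is what the change of medium does to a pair's gap, not the error of the continuum model.

For this pair the gap's move is 0.2 kcal/mol: within the 0.6 kcal/mol that covers eight cases of ten; the propanoyl member has the lower barrier in the gas phase and in the conductor-like model of toluene alike: the order holds.

How often such an estimate holds was counted on some computed cases of the class; for further cases it may hold less often.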